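`COC(=O)[CH:9]=[N+:7]=[N-:2].COB(OC)[C:5]#[CH:8]`

Look at the bonds C9-C8 and N2-C5 in this reaction: `COC(=O)[CH:9]=[N+:7]=[N-:2].COB(OC)[C:5]#[CH:8]>>COB(OC)[C:5]1=[CH:8][C@@H:9](C(=O)OC)[N:7]=[N:2]1`. As drawn, from left to right, this step is a 1,3-dipolar cycloaddition of a diazo compound to an alkyne. What are the two molecules? One is methyl diazoacetate: C9 carries one hydrogen and a methyl ester group and is double-bonded to N7, which bears the formal plus charge, while the terminal atom N2 bears the formal minus charge. The other is a terminal alkyne: C8 carries a hydrogen, and C5 carries a boron atom with two methoxy groups. Which bonds have to be made, and which broken? C9-C8 and N2-C5 form. No bond breaks outright: C9-N7 drops to a single bond, and C8-C5 drops to a double bond. What do you get? A new five-membered ring of C5, C8, C9, N7 and N2, with the formal charges gone. In it, C9 bears its hydrogen and the ester group on a saturated carbon, and C5 bears the boron group on the new ring double bond. Counted from the complex of the two partners: electronic energies, gas phase, geometries from B3LYP-D3(BJ)/def2-SVP throughout. This step's barrier reads 23.2 kcal/mol at M06-2X/def2-TZVP and 21.5 kcal/mol at ωB97M-V/def2-TZVP, a move by -1.7 kcal/mol. In its class 54 steps are computed alike, median move -1.5 kcal/mol; eight of ten moves range from -2.1 kcal/mol to -1.1 kcal/mol: this step lies inside that span. For a next step computed alike expect the barrier at ωB97M-V/def2-TZVP within 0.6 kcal/mol of its barrier at M06-2X/def2-TZVP plus the class's median: eight of ten or more of the steps counted came within the allowance. Taken as it is, this step's barrier at M06-2X/def2-TZVP misses the one at ωB97M-V/def2-TZVP by 1.7 kcal/mol; the sum with the median, 21.7 kcal/mol, is 0.2 kcal/mol off, within the allowance. This step is itself among the 54 steps counted.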